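What has to be known first is what the two paths have in common. Both start from the same two molecules, the azide `O=[N+]([O-])c1ccc([N:9]=[N+:1]=[N-:2])cc1` and the alkyne `FC(F)C[C:8]#[CH:3]`. In the azide, N9 carries the ring with the nitro group, N1 is the middle nitrogen of the chain and N2 is its terminal nitrogen. In the alkyne, C3 is the terminal carbon and still carries its hydrogen, while C8 is the substituted carbon, carrying the difluoroethyl chain. Each path ends in a five-membered ring with three nitrogens and two carbons in it, and in each case two new bonds form.

Where, then, do the paths part? Only in how the two ends of the azide meet the two ends of the alkyne. On the path called substituted carbon at terminal nitrogen, the reaction is `O=[N+]([O-])c1ccc([N:9]=[N+:1]=[N-:2])cc1.FC(F)C[C:8]#[CH:3]>>O=[N+]([O-])c1ccc(-[n:9]2[n:1][n:2][c:8](CC(F)F)[cH:3]2)cc1`: N9-C3 and N2-C8 form, and the chain on C8 ends up beside N2. On the path called substituted carbon at substituted nitrogen, the reaction is `O=[N+]([O-])c1ccc([N:9]=[N+:1]=[N-:2])cc1.FC(F)C[C:8]#[CH:3]>>O=[N+]([O-])c1ccc(-[n:9]2[n:1][n:2][cH:3][c:8]2CC(F)F)cc1`: N9-C8 and N2-C3 form, and the chain on C8 ends up beside N9, the nitrogen with the aryl ring.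

That leaves three things open. How far have the new bonds come at each transition state? How high is each barrier, counted from the same separated molecules? And can the calculation tell the two paths apart at all?

Any talk of how far a bond has come needs its terms fixed: by bond order is meant the Wiberg bond order in the IAO basis, by charge the IAO charge, at B3LYP-D3(BJ)/def2-SVP. One optimised structure shows lengths of 2.23 Å for N9-C3 and 2.14 Å for N2-C8 at the transition state of the substituted carbon at terminal nitrogen path. Its rival shows lengths of 2.28 Å for N9-C8 and 2.07 Å for N2-C3 at the transition state of the substituted carbon at substituted nitrogen path.

What does it take to reach these structures? That needs an energy, and an energy needs a convention: here the level is ωB97M-V/def2-TZVP//B3LYP-D3(BJ)/def2-SVP in the gas phase, energies are told in electronic energy and a barrier is measured from the separated molecules, save where something else is named. Set side by side, the barrier in electronic energy above the separated molecules at ωB97M-V/def2-TZVP//B3LYP-D3(BJ)/def2-SVP in the gas phase on the substituted carbon at terminal nitrogen path, 19.9 kcal/mol, and that on the substituted carbon at substituted nitrogen path, 19.8 kcal/mol, are about the same. Can a gap of that kind be read at all? The barrier in electronic energy above the separated molecules at ωB97M-V/def2-TZVP//B3LYP-D3(BJ)/def2-SVP in the gas phase of the substituted carbon at substituted nitrogen path and that of the substituted carbon at terminal nitrogen path lie 0.1 kcal/mol apart, which counts as about the same. Can a verdict be given, then? The substituted carbon at substituted nitrogen path and the substituted carbon at terminal nitrogen path lie too close to name a winner.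

The structures deserve a second look. Where on each path does the transition state stand? The transition state is early in both paths. Do the two new bonds on the path that joins C8 to N2 stand at the same stage? N2-C8 and N9-C3 are about equally far along at the transition state of the substituted carbon at terminal nitrogen path. For the other path the lengths are what can be brought: N2-C3 at the transition state of the substituted carbon at substituted nitrogen path, 2.07 Å, is shorter than N9-C8, 2.28 Å.

N2 meets C8 on one path and C3 on the other. What charge does N2 carry in each case? The charge on N2 at the transition state of the substituted carbon at substituted nitrogen path, -0.11 e, is more positive than that at the transition state of the substituted carbon at terminal nitrogen path, -0.15 e. And the carbon that N2 meets? The calculation places -0.03 e on C8 at the transition state of the substituted carbon at terminal nitrogen path, and -0.21 e on C3 at the transition state of the substituted carbon at substituted nitrogen path.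

The two products are different molecules, each with its own energy. How do the two reaction energies stand? The reaction energy in electronic energy between the separate, relaxed molecules of the two sides at ωB97M-V/def2-TZVP//B3LYP-D3(BJ)/def2-SVP in the gas phase on the substituted carbon at substituted nitrogen path, -69.5 kcal/mol, is higher than that on the substituted carbon at terminal nitrogen path, -72.1 kcal/mol. What do the two barriers look like at the level used for the geometries? The barrier in electronic energy above the separated molecules at B3LYP-D3(BJ)/def2-SVP in the gas phase on the substituted carbon at terminal nitrogen path, 13.5 kcal/mol, and that on the substituted carbon at substituted nitrogen path, 13.6 kcal/mol, are about the same.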